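Question: for the fragmentation of `[H]/[N:6]=[C:2](\C)[CH2:8][C:7](C)(C(=C)C)[OH:1]` into `C[C:2]([NH2:6])=[CH2:8]` and `C=C(C)[C:7](C)=[O:1]`, what does a forecast made from the structures alone say about the barrier and the transition state, and what does the calculation return?

The forecaster thought of a cyclic array on seeing the structures. The drawn structures show what has to happen. H1 sits on O1 in the reactant and on N6 in the product: O1-H1 breaks and N6-H1 forms. The bond C7-C8 breaks, and the molecule falls into two fragments. C7-O1 rises to a double bond, C2-C8 rises to a double bond, and C2-N6 drops to a single bond. The reacting atoms O1, H1, N6, C2, C8 and C7 close a ring of six atoms at the transition state.

The forecaster reasoned that the groups on C7 would help the fragmentation, since the new carbonyl group would be conjugated with the isopropenyl group. It reasoned that the imine nitrogen should be a basic enough acceptor, so that the transfer of the hydrogen would be the easy part. The forecaster judged that the cleavage of a carbon-carbon single bond in the same motion would be the hard part. It expected such a fragmentation to cost more than an ordinary shift of hydrogen and to stay below a homolysis, and the guessed barrier was set between these two. For the geometry, the forecaster pictured a hydrogen shared between oxygen and nitrogen. It expected the hydrogen to stay somewhat closer to oxygen, since the forecaster thought that the cleavage of the heavy-atom bond would lag. The distance to nitrogen should then be the longer of the two. The forecaster pictured the carbon-carbon bond as stretched and still present, and the transition state as central.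

Now the calculation, beginning with the geometry. On the way of the hydrogen, the optimised reactant has O1-H1 measuring 0.98 Å at the reactant end of the path, and the saddle point has O1-H1 measuring 1.42 Å at the transition state. On this distance, the forecast of 1.18 Å for O1-H1 is 0.24 Å shorter than the calculated value. At the receiving atom the saddle point shows N6-H1 measuring 1.13 Å, against N6-H1 measuring 1.02 Å at the product end of the path. The blind forecast of 1.28 Å for N6-H1 at the transition state is 0.15 Å longer than the calculated value and counts as a hit. The guess that the hydrogen would stay closer to oxygen, however, does not hold: the distance to nitrogen is the shorter of the two. The carbon-carbon bond goes from C7-C8 measuring 1.56 Å at the reactant end of the path to C7-C8 measuring 1.93 Å at the transition state.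

The next question is the height of the saddle point. By convention, energies are given in electronic energy at M06-2X/def2-TZVP//B3LYP-D3(BJ)/def2-SVP in the gas phase, unless something else is named, and a barrier is counted from the minimum at the reactant end of the path. The climb from the reactant comes out as a barrier of 27.9 kcal/mol in electronic energy above the minimum at the reactant end of the path at M06-2X/def2-TZVP//B3LYP-D3(BJ)/def2-SVP in the gas phase. Set against this number, the blind forecast of 35.0 kcal/mol for the barrier in electronic energy above the minimum at the reactant end of the path at M06-2X/def2-TZVP//B3LYP-D3(BJ)/def2-SVP in the gas phase lies 7.1 kcal/mol over the calculated value. Across the whole step the calculation finds a reaction energy of 7.2 kcal/mol in electronic energy between the minima at the two ends of the path at M06-2X/def2-TZVP//B3LYP-D3(BJ)/def2-SVP in the gas phase.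

There remains the question of how far the bonds have come at the saddle point. Throughout, bond orders are Wiberg bond orders in the IAO basis and charges are IAO charges, at B3LYP-D3(BJ)/def2-SVP. For the hydrogen, O1-H1 stands at 69% of its change in bond order at the transition state, and N6-H1 stands at 68% of its change in bond order. For the carbon skeleton, C7-C8 stands at 43% of its change in bond order. Over the set, the three forming and breaking bonds have made 60% of their change in bond order on average. As to where the saddle point lies along the path, the blind forecast that the transition state would be central does not hold: the transition state is late.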